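In `O=[C:3](O)[OH:8].C[C:7](N)=[O:6]>>C[C:7](N)([O:6][C:3](=O)O)[OH:8]` both reacting carbons are carbonyl carbons: C3 bears three oxygens, and C7 bears a methyl group, an amino group and one oxygen. What changes in this step is this: two carbon-oxygen bonds form, a carbon-oxygen bond breaks and a carbon-oxygen double bond becomes a single bond; the class of this step holds steps that start from two molecules, taken from a public data set and computed anew, that share one pattern of such changes with it. Of a structure only the changing bonds, and which of them have an atom in common, decide on membership; 10 non-hydrogen atoms is the largest member's size. The molecule that holds C3 is carbonic acid, `O=[C:3](O)[OH:8]`, with one doubly bound oxygen and two hydroxyl groups on that carbon; O8 is the oxygen of one of these hydroxyl groups. Its partner is acetamide, `C[C:7](N)=[O:6]`, and O6 is its carbonyl oxygen, doubly bound to C7. Neither molecule carries a formal charge as drawn, and neither holds a ring. The hydroxyl oxygen O8 changes carbons: C3-O8 breaks and C7-O8 forms. The carbonyl oxygen O6 gains a bond to the other carbon: O6-C3 forms, and C7-O6 drops to a single bond. At the saddle point C3, O8, C7 and O6 make up a ring of four reacting atoms. New in the product, `C[C:7](N)([OH:8])[O:6][C:3](=O)O`, is the oxygen bridge O6 between C7 and C3: C7 now bears the methyl group, the amino group, O6 and the hydroxyl group of O8, and C3 bears O6, a hydroxyl group and a doubly bound oxygen. Gas phase, electronic energies, barriers from the separated molecules; the geometries come from B3LYP-D3(BJ)/def2-SVP. At B3LYP-D3(BJ)/def2-SVP this step's barrier is 47.6 kcal/mol, at ωB97M-V/def2-TZVP 49.0 kcal/mol: a move by +1.4 kcal/mol. Of its class 102 steps are computed alike: for them that move has a median of +2.9 kcal/mol, and eight of ten lie between +1.4 kcal/mol and +4.6 kcal/mol: this step lies at the lower edge of that span. For a next step of this class computed alike, add the class's median to its barrier at B3LYP-D3(BJ)/def2-SVP and allow 1.7 kcal/mol either way for the barrier at ωB97M-V/def2-TZVP: the sum lay that near in eight of ten or more of the steps counted. With nothing added this step's barriers at B3LYP-D3(BJ)/def2-SVP and at ωB97M-V/def2-TZVP lie 1.4 kcal/mol apart; the class's median added gives a sum of 50.5 kcal/mol, 1.5 kcal/mol away: within the allowance; here the barrier at B3LYP-D3(BJ)/def2-SVP taken as it is lies nearer than the sum. This step is itself among the 102 steps counted.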